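`C[C:2](C)=[N+:9](c1ccc(Cl)cc1)[BH3-:8]>>C[CH:2](C)[N:9](c1ccc(Cl)cc1)[BH2:8]`

`C[C:2](C)=[N+:9](Cc1ccccc1)[BH3-:8]>>C[CH:2](C)[N:9](Cc1ccccc1)[BH2:8]`

The two reactions drawn here belong to one class: read from left to right, each is a hydride shift from boron to carbon in the Lewis adduct of a borane and an imine.

The one difference between these two drawings is the group on N9: the 4-chlorophenyl member has a benzene ring bonded straight to N9, with chlorine at the ring position opposite that bond, while the benzyl member has a methylene carbon linking N9 to a phenyl ring with no chlorine on it. Everything else is shared. Each starting molecule has a carbon, C2, that bears two methyl groups and is double-bonded to N9. N9 also holds a boron, B8, with three hydrogens, one of them named H8. As drawn, N9 has a formal positive charge and B8 a formal negative one. The same bond changes apply to both members: the B8-H8 bond breaks, the new H8-C2 bond forms, and C2-N9 drops to a single bond. The varied group sits on N9, one bond away from C2 and one bond away from B8, the two atoms that gain and lose H8. Each product is neutral as drawn: N9 carries an isopropyl group built from C2 and its two methyls, its original varied group, and B8, which now has two hydrogens.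

Which barrier is the lower is said only for gaps over 1.0 kcal/mol; every barrier below is an electronic energy in the gas phase; for either member a barrier is the height above the reactant at its lowest located minimum; each structure is the one optimised at B3LYP-D3(BJ)/def2-SVP, whatever the level of its energy.

At B3LYP-D3(BJ)/def2-SVP the calculation gives 25.4 kcal/mol for the 4-chlorophenyl member and 27.2 kcal/mol for the benzyl member; between the two lies a gap of 1.8 kcal/mol, the 4-chlorophenyl member being the lower.

For the 4-chlorophenyl member the barrier at B3LYP-D3(BJ)/def2-TZVP is 25.7 kcal/mol, for the benzyl member it is 27.1 kcal/mol, a gap of 1.4 kcal/mol with the 4-chlorophenyl member as the lower.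

With the change of level the 4-chlorophenyl member's barrier moves by +0.3 kcal/mol and the benzyl member's by -0.1 kcal/mol; taken as the benzyl member's barrier less the 4-chlorophenyl member's, the gap is +1.8 kcal/mol at B3LYP-D3(BJ)/def2-SVP and +1.4 kcal/mol at B3LYP-D3(BJ)/def2-TZVP, a move of 0.4 kcal/mol.

Over 115 counted pairs, made of 80 reactions of this class, by size, the median move is 0.3 kcal/mol for a barrier and 0.3 kcal/mol for a gap, and eight gaps of ten move by 0.6 kcal/mol or less; 75 of the pairs have a gap that is called at B3LYP-D3(BJ)/def2-SVP: at B3LYP-D3(BJ)/def2-TZVP the order is kept in 72 of these, turned round in none and too close to call in 3; the count holds this pair too.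

If a further pair of this class is in question, the gap at B3LYP-D3(BJ)/def2-SVP stands for the gap at B3LYP-D3(BJ)/def2-TZVP, give or take 0.6 kcal/mol in eight cases of ten; the barriers themselves move no further in this class: 0.3 kcal/mol in the median against 0.3 kcal/mol; what is counted is how the change of level carries through a pair, not the error of either level.

This pair's gap moves by 0.4 kcal/mol, within the 0.6 kcal/mol that eight of ten keep; the pair's order holds: the 4-chlorophenyl member has the lower barrier at B3LYP-D3(BJ)/def2-SVP and at B3LYP-D3(BJ)/def2-TZVP.

How often such an estimate holds was counted on some computed cases of the class; for further cases it may hold less often.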